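The bonds to make and break are read from the labels of the reaction as drawn, `[CH3:5][OH:4].CC(C)(OC(F)(F)F)[CH:7]=[O:6]>>[CH2:5]=[O:4].CC(C)(OC(F)(F)F)[CH2:7][OH:6]`: H5-C7 forms, H4-O6 forms, H5-C5 breaks and O4-H4 breaks. As drawn, from left to right, this step is an uncatalysed transfer of two hydrogens from an alcohol to a carbonyl group.

The alcohol is methanol. Its carbon C5 carries three hydrogens, H5 among them, and is singly bonded to O4, and O4 carries H4 as its only hydrogen. The carbonyl partner is an aldehyde. Its carbon C7 carries one hydrogen and is doubly bonded to O6, which carries no other atom. The third bond at C7 goes to a quaternary carbon. That carbon bears two methyl groups and an oxygen, and this oxygen bears a trifluoromethyl group, so the trifluoromethoxy group stands one atom away from the reacting carbon C7. Both molecules are neutral, and no atom in either carries a formal charge. No third molecule is drawn on either side of the arrow.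

H5 leaves carbon C5 for carbon C7, so it passes between two carbons. H4 leaves oxygen O4 for oxygen O6, so it passes between two oxygens. The two products are joined by no bond between heavy atoms: C5 and C7 are apart as drawn, and so are O4 and O6.

Beyond the four bonds to hydrogen, two bonds change order. C5-O4 rises to a double bond, and C5, now with two hydrogens, is the carbon of formaldehyde. C7-O6 drops to a single bond, and the aldehyde is now a primary alcohol, with C7 bearing two hydrogens and O6 bearing the former H4. The quaternary carbon, its methyl groups and the trifluoromethoxy group carry no changed bond.

Both barriers count from the separated molecules, at B3LYP-D3(BJ)/def2-SVP, with geometries and harmonic frequencies of that level, as ideal gases at 298.15 K and 1 atm each; in this class two molecules meet at the saddle point. A Gibbs free energy of activation adds to the electronic barrier the changes in zero-point energy, thermal enthalpy and, times minus the temperature, entropy. The barrier goes from 19.5 kcal/mol in electronic energy to 29.2 kcal/mol in free energy: by +9.7 kcal/mol. By itself the entropy term is +13.0 kcal/mol: two molecules that moved freely are one unit at the saddle point, and that motion is now vibration. Four in five of 91 counted reactions of the class show a correction from +8.9 kcal/mol to +10.4 kcal/mol, median +9.7 kcal/mol; here it lies inside that range. For a further reaction of the class: its electronic barrier plus 9.7 kcal/mol, margin 0.8 kcal/mol: enough in at least four of five counted reactions. For this reaction the sum is 29.2 kcal/mol, the computed barrier 29.2 kcal/mol: a gap of 0.0 kcal/mol, inside the margin. On the same geometries the more reliable ωB97M-V/def2-TZVP gives this step an electronic barrier of 28.9 kcal/mol.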